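Start with what sits on the reacting atoms as drawn. The reaction of the methoxymethyl member is `Clc1ccc([CH:3]=[N+:5]=[N-:6])cc1.COC[C:4]#[CH:1]>>COC[C:4]1=[CH:1][N:6]=[N:5][C@H:3]1c1ccc(Cl)cc1`. Its diazo compound, `[N-:6]=[N+:5]=[CH:3]c1ccc(Cl)cc1`, is the same in all four members. C3 of that compound carries a hydrogen and the chlorophenyl ring, and it is double-bonded to N5, which is in turn double-bonded to the terminal N6. The alkyne has a hydrogen on C1 and the group that varies on C4.

Which bonds have to change? C3-C4 forms and N6-C1 forms, so C3, N5, N6, C1 and C4 close a ring of five atoms, as in the product `COC[C:4]1=[CH:1][N:6]=[N:5][C@H:3]1c1ccc(Cl)cc1`. C3-N5 drops to a single bond. C4-C1, drawn triple in the alkyne, stands double in the product.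

What differs between the members? The group on C4 differs, and it stands directly on a carbon that takes up a new bond. The alkynes are `[CH:1]#[C:4]COC` with the methoxymethyl group, `[CH:1]#[C:4]CC` with the ethyl group, `[CH:1]#[C:4]C` with the methyl group and `[CH:1]#[C:4]C1CC1` with the cyclopropyl group. In all four, the atom bonded to C4 is a carbon. The methyl, ethyl and cyclopropyl groups are pure hydrocarbon groups, and the cyclopropyl group joins C4 through a ring of three carbons. The ethyl and methoxymethyl groups both reach C4 through a methylene carbon, and the methoxymethyl group bears an oxygen on that carbon.

What should the group do to the barrier? From the structures one would expect the diazo compound to act as a nucleophilic dipole. The forecaster reasoned that a more electrophilic alkyne would bring the barrier down. It reasoned that alkyl groups would donate electron density into the triple bond and would raise the barrier. The forecaster judged the methyl group to be the smallest and least donating of them. The ethyl group should sit a bit above it, with slightly stronger donation and a little added size. The forecaster argued that the cyclopropyl group would donate strongly through its bent bonds and would stand highest among the hydrocarbon groups. The forecaster thought that the oxygen of the methoxymethyl group would pull electron density inductively and would lower the empty orbital of the alkyne. The forecaster expected that the barriers would rise from methoxymethyl through methyl and ethyl to cyclopropyl.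

How high are the barriers? Here the level is ωB97M-V/def2-TZVP//B3LYP-D3(BJ)/def2-SVP in the gas phase, energies are told in electronic energy and a barrier is measured from the separated molecules, save where something else is named. Concerning the four members, the blind forecast that the barriers would rise in the order the methoxymethyl member, the methyl member, the ethyl member and the cyclopropyl member holds as far as the calculation tells them apart: in rising order of the barrier in electronic energy above the separated molecules at ωB97M-V/def2-TZVP//B3LYP-D3(BJ)/def2-SVP in the gas phase: the methoxymethyl member, 13.0 kcal/mol; the cyclopropyl member, 17.1 kcal/mol, and the ethyl member, 17.1 kcal/mol, and the methyl member, 18.0 kcal/mol, about the same. The barriers span a range of 5.0 kcal/mol between the lowest and the highest value of the barrier in electronic energy above the separated molecules at ωB97M-V/def2-TZVP//B3LYP-D3(BJ)/def2-SVP in the gas phase in the series.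

Does the energy of reaction change from member to member along with the barrier? In rising order of the reaction energy in electronic energy between the separate, relaxed molecules of the two sides at ωB97M-V/def2-TZVP//B3LYP-D3(BJ)/def2-SVP in the gas phase: the methoxymethyl member, -54.8 kcal/mol; the cyclopropyl member, -53.0 kcal/mol, and the ethyl member, -53.0 kcal/mol, and the methyl member, -52.3 kcal/mol, about the same.

What do the two new bonds look like at the saddle point, where the reacting atoms form a ring of five? The optimised structures have lengths of 2.25 Å for C3-C4 and 2.26 Å for N6-C1 at the transition state of the methoxymethyl member and lengths of 2.27 Å for C3-C4 and 2.24 Å for N6-C1 at the transition state of the ethyl member. The remaining two members have lengths of 2.28 Å for C3-C4 and 2.23 Å for N6-C1 at the transition state of the methyl member and lengths of 2.28 Å for C3-C4 and 2.22 Å for N6-C1 at the transition state of the cyclopropyl member.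

How evenly do the two bonds change? By bond order is meant the Wiberg bond order in the IAO basis, at B3LYP-D3(BJ)/def2-SVP. The calculation finds a synchronicity of 0.94 at the transition state of the methoxymethyl member and a synchronicity of 0.95 at the transition state of the ethyl member. The other two members come out with a synchronicity of 0.96 at the transition state of the methyl member and a synchronicity of 0.96 at the transition state of the cyclopropyl member. C3-C4 and N6-C1 are about equally far along at the transition state of the methoxymethyl member, and C3-C4 and N6-C1 are about equally far along at the transition state of the cyclopropyl member.

How far has the bonding come at that point? The two forming bonds have made 27% of their change in bond order on average at the transition state of the methoxymethyl member, while the two forming bonds have made 28% of their change in bond order on average at the transition state of the methyl member. For the two remaining members, the two forming bonds have made 28% of their change in bond order on average at the transition state of the ethyl member, and the two forming bonds have made 28% of their change in bond order on average at the transition state of the cyclopropyl member. In terms of position on the path, the transition state is early in all four members.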